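Two alkenes bearing an acetyl group meet the same lactone, `O=c1cccco1`, whose ring holds six atoms, five carbons and one oxygen. The chloro reaction as drawn is `O=c1o[cH:6][cH:2][cH:5][cH:3]1.CC(=O)/[CH:1]=[CH:8]/Cl>>CC(=O)[C@@H:1]1[C@H:3]2C(=O)O[C@H:6]([CH:2]=[CH:5]2)[C@H:8]1Cl`, and the trifluoromethyl partner is `CC(=O)/[CH:1]=[CH:8]/C(F)(F)F`. On the alkene, C1 carries the acetyl group and C8 carries the group that varies, chloro in one member and trifluoromethyl in the other. On the lactone, C3 stands next to the ring carbonyl carbon and C6 next to the ring oxygen. Two bonds form, C3-C1 and C6-C8, and a bicyclic lactone results. Along the way C1-C8, C3-C5 and C2-C6 each drop to a single bond, and C5-C2 rises to a double bond. The one change in the structures sits directly on a reacting atom: C8 receives the new bond C6-C8, and its neighbour C1 receives the new bond C3-C1.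

What does exchanging one group for the other do to the barrier? How far has each new bond come at the transition state in each member? What charge sits on the reacting carbons, C8 above all? And where does each reaction end?

The level is ωB97M-V/def2-TZVP//B3LYP-D3(BJ)/def2-SVP in the gas phase, the energies are given in electronic energy and a barrier is counted from the separated molecules, unless something else is named. In the calculation, going from the trifluoromethyl member to the chloro member raises the barrier in electronic energy above the separated molecules at ωB97M-V/def2-TZVP//B3LYP-D3(BJ)/def2-SVP in the gas phase by 3.3 kcal/mol, from 16.0 kcal/mol to 19.3 kcal/mol.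

The transition states come next, with the bond at the carbon bearing the varied group as the obvious place to start, and then the new bond at its neighbour. Bond orders are Wiberg bond orders in the IAO basis and charges are IAO charges, at B3LYP-D3(BJ)/def2-SVP. Comparing the two optimised structures, the two members are about the same in the share of its change in bond order that C3-C1 has made, the share of its change in bond order that C6-C8 has made, the charge on C3, the charge on C6 and the charge on C1, all at the transition state. Outside this list stands C8 itself, the carbon that bears the varied group: the charge on C8 at the transition state of the trifluoromethyl member, -0.18 e, is more negative than that at the transition state of the chloro member, -0.13 e.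

At the end of the path stand the two bicyclic products, `CC(=O)[C@H]1[C@H](Cl)[C@H]2C=C[C@@H]1C(=O)O2` and `CC(=O)[C@@H]1[C@@H](C(F)(F)F)[C@@H]2C=C[C@H]1C(=O)O2`. For these two, the reaction energy in electronic energy between the separate, relaxed molecules of the two sides at ωB97M-V/def2-TZVP//B3LYP-D3(BJ)/def2-SVP in the gas phase for the trifluoromethyl member, -31.8 kcal/mol, is lower than that for the chloro member, -29.2 kcal/mol. Now the barriers once more, taken at the level of the geometries: the barrier in electronic energy above the separated molecules at B3LYP-D3(BJ)/def2-SVP in the gas phase for the chloro member, 15.0 kcal/mol, is higher than that for the trifluoromethyl member, 10.8 kcal/mol.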